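`[H]/N=[C:2](\[N:8]=[C:3](N)N)[CH2:4]C`

An ethyl group, an imine nitrogen carrying one hydrogen and the bridging N8 sit on C2, and two amino groups and the same N8 sit on C3, in the step `[H]/N=[C:2](\[N:8]=[C:3](N)N)[CH2:4]C>>C[CH2:4][C:3](N)(N)[N:8]=[C:2]=N`. A class means here the same pattern of bonds that form, break or change their order, between the same elements; its members are steps of two public data sets, computed anew.

What joins the two carbon centres in the reactant? N8 stands between C2 and C3, with a single bond to C2 and a double bond to C3. C3 with its two amino groups and N8 makes a guanidine unit, and C2 with N8 and its imine nitrogen makes an amidine unit. The molecule is an open chain and carries no formal charge.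

Which atom changes its partner? C4, the methylene carbon of the ethyl group, does, and its methyl end stays attached to it. The C4-C2 bond breaks and the C4-C3 bond forms, so the ethyl group shifts from C2 to C3 across N8. No hydrogen changes place. The two amino groups stay on C3, and the imine nitrogen stays on C2.

What happens to the two bonds of N8? C2-N8 rises to a double bond, and C3-N8 drops to a single bond. N8 keeps its two neighbours.

What shape do the reacting atoms take on the way? At the saddle point C2, N8, C3 and C4 form a ring of four atoms.

What is new in the product? It holds a carbodiimide unit centred on C2, which now bears two nitrogens, each through a double bond. C3 now bears four single bonds: to the ethyl group, to the two amino groups and to N8.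

Barriers from the minimum at the reactant end of the path, in electronic energy, in the gas phase, on geometries optimised at B3LYP-D3(BJ)/def2-SVP.

-1.9 kcal/mol: by so much this step's barrier moves from B3LYP/def2-SVP, 87.1 kcal/mol, to B3LYP-D3(BJ)/def2-SVP, 85.2 kcal/mol. Of its class 135 steps are computed alike: for them that move has a median of -0.6 kcal/mol, and eight of ten lie between -1.4 kcal/mol and +0.3 kcal/mol: this step lies under the lower end of that span. What to allow for on a next step of this class computed alike: 0.9 kcal/mol around the barrier at B3LYP/def2-SVP with the class's median added, as in eight of ten or more of these steps. For this step the sum did not come within the allowance: 86.5 kcal/mol, 1.3 kcal/mol from its barrier at B3LYP-D3(BJ)/def2-SVP; without the median added the miss is 1.9 kcal/mol; this step is itself among the 135 steps counted.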